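The ethyl member: `CC[C:5]#[N+:1][CH2-:2].COC[C:9]#[CH:4]>>CC[C:5]1=[N:1][CH2:2][CH:4]=[C:9]1COC`. The hydrogen member: `[CH:5]#[N+:1][CH2-:2].COC[C:9]#[CH:4]>>COC[C:9]1=[CH:4][CH2:2][N:1]=[CH:5]1`. The two reactions shown share their class: either one, taken from left to right as drawn, is a 1,3-dipolar cycloaddition of a nitrile ylide to an alkyne.

The two reactions differ in one group: the ethyl member has an ethyl group on C5, and the hydrogen member has a hydrogen atom there. The left-hand side of each reaction holds two separate molecules. One is the nitrile ylide, a chain of C5, N1 and C2 in which C5 is triply bonded to N1, N1 carries a positive formal charge and the methylene carbon C2 a negative one. The other is an alkyne whose triple bond joins C9 to the terminal carbon C4, and C9 bears a methoxymethyl group. The right-hand side of each reaction holds one neutral molecule with a ring of five atoms, four carbons and one nitrogen. Two bonds are new there, C5-C9 and C2-C4. C9-C4 is a double bond on the right-hand side, and the carbon-nitrogen triple bond of the ylide is a double bond in the ring. No link between these atoms is broken outright. The varied group sits directly on C5, an atom whose bonds change: on the left-hand side it is attached to the carbon end of the ylide's triple bond, and on the right-hand side to the ring carbon that is double-bonded to nitrogen and newly bonded to C9.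

Two reaction energies within 1.0 kcal/mol of each other are too close to call; otherwise the more negative one is named as the lower; neither the kind of energy nor the medium changes: each number is an electronic reaction energy in the gas phase; the same structures, those optimised at B3LYP-D3(BJ)/def2-SVP, are used at both levels; one definition serves both members: right-hand side less left-hand side, taken between the separate, relaxed molecules of the two sides. The ethyl member's reaction energy at M06-2X/def2-TZVP amounts to -93.7 kcal/mol, the hydrogen member's to -92.0 kcal/mol; the difference comes to 1.7 kcal/mol, and the lower value belongs to the ethyl member. At ωB97M-V/def2-TZVP the reaction energy of the ethyl member is -98.5 kcal/mol and that of the hydrogen member -96.3 kcal/mol; the two differ by 2.2 kcal/mol, with the ethyl member the lower. Run the hydrogen member's reaction forwards and the ethyl member's backwards, on paper: the energy of that exchange is the hydrogen member's reaction energy less the ethyl member's. From M06-2X/def2-TZVP to ωB97M-V/def2-TZVP, -4.8 kcal/mol is the shift of the ethyl member's reaction energy and -4.3 kcal/mol that of the hydrogen member's; the difference was +1.7 kcal/mol and becomes +2.2 kcal/mol: a change of 0.5 kcal/mol. From 305 reactions of this class 330 pairs were formed and counted: one reaction energy shifts by 4.7 kcal/mol and a pair's difference by 0.2 kcal/mol (median sizes); in eight pairs out of ten the difference changes by 0.5 kcal/mol at most; of 187 pairs with a lower member at M06-2X/def2-TZVP, that member is still the lower at ωB97M-V/def2-TZVP in 174, the other one in none, and the call is too close in 13; this pair was itself counted for the class. For one more pair from the class, the difference at M06-2X/def2-TZVP serves as the estimate at ωB97M-V/def2-TZVP, to within 0.5 kcal/mol eight times out of ten; in 174 of the 187 ranked pairs the lower member stays the same; a difference changes by 0.2 kcal/mol in the median, a reaction energy on its own shifts by 4.7 kcal/mol: at least twice as much; the 0.5 kcal/mol reflects how the differences scatter, not how accurate either level is. Carried over unchanged, this pair's difference would be off by 0.5 kcal/mol, within the 0.5 kcal/mol allowed; the ethyl member stays the lower member, at M06-2X/def2-TZVP and at ωB97M-V/def2-TZVP.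

How often such an estimate holds was counted on some computed cases of the class; for further cases it may hold less often.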